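The bonds to be made and broken in this step can be read from the labelled atoms of `C[C:5]#[N+:4][CH-:7]/[C:9](C)=[N:2]/C1CCCC1>>C[c:5]1[n:4][cH:7][c:9](C)[n:2]1C1CCCC1`. As drawn, from left to right, this step is a ring closure of a C-imidoyl nitrile ylide to an imidazole. One bond has to be made, C5-N2, and none has to be broken outright: the other three changes are changes of bond order within a chain that is already connected.

The reactant is an open chain running C5, N4, C7, C9, N2. C5 bears a methyl group and is joined to N4 by a triple bond. N4 carries the formal positive charge, has no substituent of its own, and is singly bonded to C7. C7 bears one hydrogen and the formal negative charge, and a single bond links it to C9. C9 bears a second methyl group and is joined to N2 by a double bond. N2, at the far end of the chain, bears a cyclopentyl group, attached through one carbon of that saturated ring.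

The two ends of the chain are C5 and N2, so joining them closes a five-membered ring of C5, N4, C7, C9 and N2. In the same step, C5-N4 drops to a double bond, C9-N2 drops to a single bond, and C7-C9 rises to a double bond. The product is a neutral imidazole with the formal charges gone: C5 now bears its methyl group and N2, and N2 bears C5, C9 and the cyclopentyl group. Electronic energies in the gas phase, barriers from the reactant at its lowest located minimum; both levels on geometries from B3LYP-D3(BJ)/def2-SVP. From B3LYP-D3(BJ)/def2-SVP to ωB97M-V/def2-TZVP this step's barrier goes from 1.3 kcal/mol to 0.7 kcal/mol: by -0.6 kcal/mol. Over 42 steps of the class, computed alike, that change has a median of -0.5 kcal/mol; its middle eight tenths run from -0.9 kcal/mol to +1.0 kcal/mol: this step lies inside that span. A small median move, -0.5 kcal/mol: what counts on a next step of this class computed alike is the allowance, 1.5 kcal/mol around the barrier at B3LYP-D3(BJ)/def2-SVP with the median added: it held in eight of ten or more of these steps. For this step too the sum came within the allowance: 0.8 kcal/mol, 0.1 kcal/mol from its barrier at ωB97M-V/def2-TZVP; taken as it is, the barrier at B3LYP-D3(BJ)/def2-SVP misses that at ωB97M-V/def2-TZVP by 0.6 kcal/mol; this step is itself among the 42 steps counted.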